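All right, let us stand at the board and look at one alkene before anything moves. In `COC([CH:2]=[C:5](C)C)OC`, C5 carries two methyl groups, and C2 carries one hydrogen and the dimethoxymethyl group. The other reactant is `[CH:7]#[N+:6][CH2-:1]`: C1 is a methylene end with the formal negative charge, N6 holds the formal positive charge, and C7 is tied to N6 by a triple bond. We write the whole step out as `[CH:7]#[N+:6][CH2-:1].COC(OC)[CH:2]=[C:5](C)C>>COC(OC)[C@@H:2]1[CH2:1][N:6]=[CH:7][C:5]1(C)C`. Here C7-C5 forms, C1-C2 forms, C5-C2 drops to a single bond, and N6-C7 drops to a double bond. The drawn product `COC(OC)[C@@H]1CN=CC1(C)C` has a ring of five atoms with one nitrogen in it.

All six members keep the two methyl groups on C5 and vary one thing, the group on C2. That group stands directly on a reacting atom. We can sort the six by the atom that touches C2. In the ethoxycarbonyl and dimethylcarbamoyl members it is a carbonyl carbon. In the dimethoxymethyl member it is a carbon bearing two oxygens. In the tert-butyl and isobutyl members it is a carbon bearing no oxygen. In the phenoxy member it is an oxygen, which links C2 to a phenyl ring.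

The forecaster reasoned that two things would govern the barrier: how far the group on C2 would pull electron density out of the double bond, and how much it would press on the forming C1-C2 bond. The forecaster expected that the ethoxycarbonyl member would have the lowest barrier because the ester would be the strongest acceptor. The dimethylcarbamoyl member should come second because its nitrogen would feed the carbonyl. The dimethoxymethyl member should come third, with inductive help alone. The isobutyl member should come fourth, with neither activation nor much hindrance. The forecaster judged that the phenoxy member would come fifth because its lone pair would push density toward C2. The tert-butyl member should have the highest barrier because it would bring no electronic help and would put a quaternary carbon at the bond-forming site.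

Before we write any energy on the board, we fix the convention: unless something else is named, an energy here is an electronic energy at ωB97M-V/def2-TZVP on geometries from B3LYP-D3(BJ)/def2-SVP in the gas phase and a barrier is counted from the separated molecules. Now the ladder of barriers. The blind forecast that the barriers would rise in the order the ethoxycarbonyl member, the dimethylcarbamoyl member, the dimethoxymethyl member, the isobutyl member, the phenoxy member and the tert-butyl member holds as far as the calculation tells them apart: in rising order of the barrier in electronic energy above the separated molecules at ωB97M-V/def2-TZVP//B3LYP-D3(BJ)/def2-SVP in the gas phase: the ethoxycarbonyl member, 4.9 kcal/mol, and the dimethylcarbamoyl member, 5.5 kcal/mol, about the same; the dimethoxymethyl member, 7.6 kcal/mol; the isobutyl member, 11.9 kcal/mol, and the tert-butyl member, 11.9 kcal/mol, and the phenoxy member, 12.2 kcal/mol, about the same. The series spans a range of 7.3 kcal/mol between the lowest and the highest value of the barrier in electronic energy above the separated molecules at ωB97M-V/def2-TZVP//B3LYP-D3(BJ)/def2-SVP in the gas phase in the series.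

Next come the reaction energies. In rising order of the reaction energy in electronic energy between the separate, relaxed molecules of the two sides at ωB97M-V/def2-TZVP//B3LYP-D3(BJ)/def2-SVP in the gas phase: the dimethoxymethyl member, -76.8 kcal/mol; the isobutyl member, -74.1 kcal/mol, and the phenoxy member, -73.9 kcal/mol, and the dimethylcarbamoyl member, -73.7 kcal/mol, and the ethoxycarbonyl member, -73.7 kcal/mol, and the tert-butyl member, -73.7 kcal/mol, about the same.

Where do the saddle points sit along the path? The transition state is early in all six members. To follow each new bond we need a measure, and here the bond orders are of Wiberg's kind, in the IAO basis, at B3LYP-D3(BJ)/def2-SVP. How far has the bond to C2 come? In rising order of the share of its change in bond order that C1-C2 has made at the transition state: the ethoxycarbonyl member, 17%, and the dimethylcarbamoyl member, 18%, about the same; the dimethoxymethyl member, 24%, and the phenoxy member, 25%, and the isobutyl member, 26%, and the tert-butyl member, 26%, about the same. For the other forming bond, C7-C5 has made 29% of its change in bond order at the transition state of the ethoxycarbonyl member, and C7-C5 has made 31% of its change in bond order at the transition state of the dimethylcarbamoyl member. We also want a single number for how evenly the pair changes. In rising order of the synchronicity at the transition state: the dimethylcarbamoyl member, 0.73, and the ethoxycarbonyl member, 0.73, about the same; the phenoxy member, 0.97, and the dimethoxymethyl member, 0.99, and the isobutyl member, 0.99, and the tert-butyl member, 0.99, about the same.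

How long is C1-C2 at the transition state? In rising order of the length of C1-C2 at the transition state: the dimethoxymethyl member, 2.47 Å, and the isobutyl member, 2.47 Å, about the same; the tert-butyl member, 2.52 Å, and the phenoxy member, 2.53 Å, about the same; the ethoxycarbonyl member, 2.65 Å; the dimethylcarbamoyl member, 2.72 Å. Does that distance go along with the barrier? Among the six members, in eight of the ten pairs that differ in both, the lower barrier in electronic energy above the separated molecules at ωB97M-V/def2-TZVP//B3LYP-D3(BJ)/def2-SVP in the gas phase goes with the longer C1-C2 distance at the transition state, in the other two with the shorter; in one further pair the barrier differs though that distance does not.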